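`C[C:1](C)=[CH:3]N.N[CH:2]=[O:4]`

Look at the ring of four atoms in which every bond of this step changes: C1, C2, O4 and C3, the ring of the reacting atoms at the saddle point. You have two molecules to begin with. One is `C[C:1](C)=[CH:3]N`, where C1 carries two methyl groups and is doubly bonded to C3, which carries an amino group. The other is `N[CH:2]=[O:4]`, where C2 carries an amino group and is doubly bonded to O4. What has to happen to reach `C[C:1]1(C)[C@H:2](N)[O:4][C@H:3]1N`? Read it off the drawings. C1-C2 forms and C3-O4 forms. C1-C3 drops to a single bond, and C2-O4 drops to a single bond as well. The product as drawn is a ring of three carbons and one oxygen, with the two amino groups on the carbons next to the oxygen.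

Now the energy. Before you hear any value, fix the convention: the level is B3LYP-D3(BJ)/def2-SVP in the gas phase and the energies are given in electronic energy, unless something else is named; a barrier is counted from the separated molecules. The saddle point and the minima on both sides were optimised at B3LYP-D3(BJ)/def2-SVP; every other level is a single point on those geometries.

So here are your questions. How high is the barrier at the geometry's own level? What do the other three levels give for it? And how large is each shift against the geometry's own level?

Take the barriers in one go: on the geometries optimised at B3LYP-D3(BJ)/def2-SVP, the saddle point's and those of the minima on both sides, the barrier in electronic energy above the separated molecules in the gas phase comes to 41.4 kcal/mol at B3LYP-D3(BJ)/def2-SVP, 48.0 kcal/mol at B3LYP/def2-SVP, 43.3 kcal/mol at M06-2X/def2-TZVP and 42.0 kcal/mol at ωB97M-V/def2-TZVP.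

Then the shifts, in the same order of levels. What does the level with the same basis set do? The answer: in electronic energy in the gas phase, the change from B3LYP-D3(BJ)/def2-SVP to B3LYP/def2-SVP//B3LYP-D3(BJ)/def2-SVP raises the barrier, counted from the separated molecules, by 6.6 kcal/mol. Which level comes next? For that one, in electronic energy in the gas phase, the change from B3LYP-D3(BJ)/def2-SVP to M06-2X/def2-TZVP//B3LYP-D3(BJ)/def2-SVP raises the barrier, counted from the separated molecules, by 1.9 kcal/mol. One level remains, and for it, in electronic energy in the gas phase, the change from B3LYP-D3(BJ)/def2-SVP to ωB97M-V/def2-TZVP//B3LYP-D3(BJ)/def2-SVP moves the barrier, counted from the separated molecules, by 0.6 kcal/mol, which counts as about the same.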